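Start with the ring of atoms in which the bonds change, and read it off the methoxy member as drawn: `[CH2:9]=[NH+:5][CH2-:1].CO[C:3]#[C:8]C>>CO[C:3]1=[C:8](C)[CH2:9][NH:5][CH2:1]1`. How many atoms do you count in that ring? Five: C1, N5 and C9 come from `[CH2:9]=[NH+:5][CH2-:1]`, and C3 and C8 come from the alkyne `C[C:8]#[C:3]OC`. Which bonds are new? Two bonds form, C9-C8 and C1-C3, and between them they close the ring. Now look at what the drawing asks of the old bonds. C9-N5 drops to a single bond. The triple bond C8-C3 ends up as the double bond of the ring. The partner enters with a plus charge on N5 and a minus charge on C1, and the product you see drawn carries no formal charges at all. Every member of this series has these same reacting atoms in a ring of five at its transition state, and every member has the same partner.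

So what differs? One group, and you find it on C3, an atom of the ring itself and one end of the new bond C1-C3. The other alkyne carbon, C8, carries a methyl group throughout. You have seen the methoxy member. The phenyl member brings `C[C:8]#[C:3]c1ccccc1`, the hydroxymethyl member brings `C[C:8]#[C:3]CO`, and the methylthio member brings `C[C:8]#[C:3]SC`. How would you sort these four by eye? Ask which atom is bonded straight to C3. In the methoxy and methylthio members that atom is a heteroatom, oxygen in the one and sulfur in the other, and it carries a methyl group. In the phenyl and hydroxymethyl members it is a carbon: a carbon of a six-membered ring in the one, and a methylene carbon with the oxygen on it in the other. That gives you two pairs as drawn.

Three things stay open. How high is each barrier? Which other quantity changes along with it from member to member? And how far have the two new bonds come at the saddle point?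

A word on the energies before any of them appears: energies are given in electronic energy at ωB97M-V/def2-TZVP//B3LYP-D3(BJ)/def2-SVP in the gas phase and a barrier is counted from the separated molecules, unless something else is named. Take the methoxy and phenyl members, and set them side by side: in the calculation, the barrier in electronic energy above the separated molecules at ωB97M-V/def2-TZVP//B3LYP-D3(BJ)/def2-SVP in the gas phase for the methoxy member, 2.7 kcal/mol, and that for the phenyl member, 3.0 kcal/mol, are about the same. Now the other two: here the barrier in electronic energy above the separated molecules at ωB97M-V/def2-TZVP//B3LYP-D3(BJ)/def2-SVP in the gas phase for the hydroxymethyl member, 1.7 kcal/mol, is higher than that for the methylthio member, 0.1 kcal/mol. The four barriers span a range of 2.9 kcal/mol between the lowest and the highest value of the barrier in electronic energy above the separated molecules at ωB97M-V/def2-TZVP//B3LYP-D3(BJ)/def2-SVP in the gas phase in the series.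

Which quantity do you test against these barriers? Take one at a time, and begin with the reaction energies. The calculation ranks them in rising order of the reaction energy in electronic energy between the separate, relaxed molecules of the two sides at ωB97M-V/def2-TZVP//B3LYP-D3(BJ)/def2-SVP in the gas phase: the methoxy member, -94.0 kcal/mol; the methylthio member, -87.3 kcal/mol, and the hydroxymethyl member, -86.7 kcal/mol, about the same; the phenyl member, -85.0 kcal/mol. Does the reaction energy go along with the barrier here?

Among the four members, in two of the three pairs that differ in both, the lower barrier in electronic energy above the separated molecules at ωB97M-V/def2-TZVP//B3LYP-D3(BJ)/def2-SVP in the gas phase goes with the lower reaction energy between the separate, relaxed molecules of the two sides, in the other one with the higher: the two do not go one way together; in one further pair the barrier differs though the reaction energy does not.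

Now the distances at the transition state, each new bond in turn. C9-C8 joins a methylene end of the partner to the carbon with the methyl group, and the optimised structures place the members in rising order of the length of C9-C8 at the transition state: the phenyl member, 2.41 Å; the methylthio member, 2.48 Å, and the hydroxymethyl member, 2.49 Å, about the same; the methoxy member, 2.69 Å. Does this distance go along with the barrier?

Among the four members, in two of the three pairs that differ in both, the lower barrier in electronic energy above the separated molecules at ωB97M-V/def2-TZVP//B3LYP-D3(BJ)/def2-SVP in the gas phase goes with the longer C9-C8 distance at the transition state, in the other one with the shorter: the two do not go one way together; in one further pair the barrier differs though that distance does not.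

Now take C1-C3, the bond on the carbon that carries the varied group, where the distances come in rising order of the length of C1-C3 at the transition state: the methoxy member, 2.42 Å; the hydroxymethyl member, 2.51 Å; the methylthio member, 2.58 Å, and the phenyl member, 2.58 Å, about the same. Does this distance go along with the barrier?

Among the four members, in two of the three pairs that differ in both, the lower barrier in electronic energy above the separated molecules at ωB97M-V/def2-TZVP//B3LYP-D3(BJ)/def2-SVP in the gas phase goes with the longer C1-C3 distance at the transition state, in the other one with the shorter: the two do not go one way together; in one further pair the barrier differs though that distance does not.

By bond order is meant the Wiberg bond order in the IAO basis, at B3LYP-D3(BJ)/def2-SVP. How far have the two new bonds come at the saddle point? Begin with the pair that has a heteroatom on C3. The two forming bonds have made 17% of their change in bond order on average at the transition state of the methoxy member, and the two forming bonds have made 17% of their change in bond order on average at the transition state of the methylthio member. Turn to the pair with a carbon on C3: the two forming bonds have made 20% of their change in bond order on average at the transition state of the phenyl member, and the two forming bonds have made 19% of their change in bond order on average at the transition state of the hydroxymethyl member. Where on the path does that put the saddle point? The transition state is early in all four members.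

How evenly do the two bonds share the change? For the heteroatom pair, the calculation sets a synchronicity of 0.89 at the transition state of the methoxy member beside a synchronicity of 0.91 at the transition state of the methylthio member. For the pair with a carbon on C3, you have a synchronicity of 0.84 at the transition state of the phenyl member beside a synchronicity of 0.98 at the transition state of the hydroxymethyl member.

Which of the two new bonds has come further in a given member? Go back to the member you began with: at the transition state of the methoxy member, C1-C3 and C9-C8 are about equally far along. Then take the sulfur case and the hydroxymethyl case: C9-C8 and C1-C3 are about equally far along at the transition state of the methylthio member, and C9-C8 and C1-C3 are about equally far along at the transition state of the hydroxymethyl member.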